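A: My paper quotes one barrier for this step, but how far does that number differ from level to level?

B: Begin with the ring of atoms in which the bonds change, and read it off the reaction as drawn: `CC/[CH:4]=[N+:6](/C)[O-:8].CC[C:9](C)=[CH2:5]>>CC[C@@H:4]1[N:6](C)[O:8][C@:9](C)(CC)[CH2:5]1`. At the saddle point the reacting atoms C4, N6, O8, C9 and C5 form a ring of five atoms. As drawn, from left to right, this step is a 1,3-dipolar cycloaddition of a nitrone to an alkene.

Now take the atoms one by one. C4 carries an ethyl group and a hydrogen, and it is double-bonded to the positively charged N6, which carries a methyl group and the negatively charged O8. In the other molecule, C9 carries a methyl and an ethyl group, and it is double-bonded to the methylene end C5. Two bonds form, C4-C5 and O8-C9, while C4-N6 and C5-C9 each drop to a single bond. The saddle point is endo, with methyl as the reference group on the alkene.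

The saddle point and the minima on both sides were optimised at B3LYP-D3(BJ)/def2-SVP, and every other level is a single point on those geometries. How high is the barrier at each level? What reaction energy does each level give? And how far does each barrier lie from the one at the geometry's own level?

The setting, unless another is named: electronic energy, B3LYP-D3(BJ)/def2-SVP, the gas phase, with a barrier measured from the separated molecules. The step starts from a barrier that comes to 9.8 kcal/mol above the separated molecules, in electronic energy at B3LYP-D3(BJ)/def2-SVP in the gas phase. With the basis set changed, the same saddle point carries a barrier that comes to 9.3 kcal/mol above the separated molecules, in electronic energy at B3LYP-D3(BJ)/6-31G(d)//B3LYP-D3(BJ)/def2-SVP in the gas phase. With another functional and another basis set, the step has a barrier that comes to 15.5 kcal/mol above the separated molecules, in electronic energy at ωB97M-V/def2-TZVP//B3LYP-D3(BJ)/def2-SVP in the gas phase. The remaining single point brings a barrier that comes to 15.1 kcal/mol above the separated molecules, in electronic energy at ωB97X-D/6-311+G(d,p)//B3LYP-D3(BJ)/def2-SVP in the gas phase.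

Now the two ends of the step. The product and the reactants are separated by a -29.4 kcal/mol reaction energy between the separate, relaxed molecules of the two sides, in electronic energy at B3LYP-D3(BJ)/def2-SVP in the gas phase. The second entry in our sequence has a -31.0 kcal/mol reaction energy between the separate, relaxed molecules of the two sides, in electronic energy at B3LYP-D3(BJ)/6-31G(d)//B3LYP-D3(BJ)/def2-SVP in the gas phase. The third brings a -32.9 kcal/mol reaction energy between the separate, relaxed molecules of the two sides, in electronic energy at ωB97M-V/def2-TZVP//B3LYP-D3(BJ)/def2-SVP in the gas phase. For the fourth, the step shows a -31.4 kcal/mol reaction energy between the separate, relaxed molecules of the two sides, in electronic energy at ωB97X-D/6-311+G(d,p)//B3LYP-D3(BJ)/def2-SVP in the gas phase.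

Now set each single-point barrier against the geometry's own level. Start with the first single point: with B3LYP-D3(BJ)/def2-SVP as the reference, B3LYP-D3(BJ)/6-31G(d)//B3LYP-D3(BJ)/def2-SVP moves the barrier, counted from the separated molecules, by no more than 0.5 kcal/mol, in electronic energy in the gas phase: the two values count as about the same. Then the second: with B3LYP-D3(BJ)/def2-SVP as the reference, ωB97M-V/def2-TZVP//B3LYP-D3(BJ)/def2-SVP gives a barrier, counted from the separated molecules, that is 5.7 kcal/mol higher, in electronic energy in the gas phase. And for the third, with B3LYP-D3(BJ)/def2-SVP as the reference, ωB97X-D/6-311+G(d,p)//B3LYP-D3(BJ)/def2-SVP gives a barrier, counted from the separated molecules, that is 5.3 kcal/mol higher, in electronic energy in the gas phase.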